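The forecaster thought first of charge separation: a hydrogen would leave a ring carbon for the ring nitrogen inside one small molecule. The reactant is `C[N:3]1C[CH:8](O)C1`. The product is `C[NH+:3]1C[C-:8](O)C1`. In the four-membered ring N3 carries a methyl group, and C8, the opposite ring corner, carries a hydroxyl group and H8. The C8-H8 bond breaks. The N3-H8 bond forms. As drawn, the product has a positive formal charge on N3 and a negative one on C8, and the reacting atoms close a ring of four atoms at the saddle point.

The forecaster reasoned that the hydroxyl group would do little to acidify the hydrogen on its carbon. It reasoned that the carbanion would have nowhere to spread its charge, and that the neighbouring oxygen lone pair might even raise its energy. To the forecaster the nitrogen was an ordinary tertiary amine that would accept a proton without special eagerness. The charged product was therefore expected to lie very high above the neutral amino alcohol. The forecaster concluded that the transition state should look like the product, with the bond to carbon expected to be largely broken and the bond to nitrogen expected to be largely made. The forecaster argued that the hydrogen would have to bridge the two opposite ring corners in a bent arrangement with poor overlap at both ends, and that this should add to the cost.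

Geometry comes before energy. The calculation starts from a C8-H8 distance of 1.10 Å at the reactant end of the path and ends with an N3-H8 distance of 1.03 Å at the product end of the path. Between them the saddle point shows N3-H8 at 1.20 Å and C8-H8 at 1.64 Å at the transition state, and it carries a single imaginary frequency of 1325i cm-1. As for the course of the transfer, the path has a single stage, and along the path C8-H8 and N3-H8 change together.

For the electronic description, bond orders are Wiberg bond orders in the IAO basis and charges are IAO charges, at B3LYP-D3(BJ)/def2-SVP. The calculation gives N3-H8 with a bond order of 0.52 at the transition state and C8-H8 with a bond order of 0.31. On this scale the two forming and breaking bonds have made 64% of their change in bond order on average. The carbon that gives up the hydrogen is assigned 0.11 e on C8 at the reactant end of the path and -0.14 e on C8 at the transition state.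

Now the energies, with the convention stated once: barriers are counted from the minimum at the reactant end of the path; unless something else is named they are given in electronic energy, in the gas phase, at ωB97M-V/def2-TZVP//B3LYP-D3(BJ)/def2-SVP. The calculation gives a reaction energy of 70.1 kcal/mol in electronic energy between the minima at the two ends of the path at ωB97M-V/def2-TZVP//B3LYP-D3(BJ)/def2-SVP in the gas phase. For the climb to the saddle point it gives a barrier of 80.3 kcal/mol in electronic energy above the minimum at the reactant end of the path at ωB97M-V/def2-TZVP//B3LYP-D3(BJ)/def2-SVP in the gas phase.

The verdicts are taken item by item. On the energy, the blind forecast of 78.0 kcal/mol for the barrier in electronic energy above the minimum at the reactant end of the path at ωB97M-V/def2-TZVP//B3LYP-D3(BJ)/def2-SVP in the gas phase came out 2.3 kcal/mol too low. On the bond being made, the blind forecast of 1.22 Å for N3-H8 at the transition state came out 0.02 Å too long, which counts as a hit. On the bond being given up, the forecast of 1.50 Å for C8-H8 came out 0.14 Å too short, which counts as a hit. On the position of the saddle point along the path, the blind forecast that the transition state would be late holds: the transition state is late.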